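Start from what is drawn: `O=c1o[cH:3][c:5](-c2ccccc2)[cH:4][cH:8]1.CS[C:9]#[CH:1]>>CS[C:9]1=[CH:1][C@@H:3]2OC(=O)[C@H:8]1[CH:4]=[C:5]2c1ccccc1`. The pyrone ring has six atoms: the ring oxygen, the carbonyl carbon, C3, C5, C4 and C8. C3 is bonded to the ring oxygen and carries a hydrogen. C5, next to C3, carries the phenyl group. C4 sits between C5 and C8, and C8 is bonded to the carbonyl carbon. In the other partner, C9 and C1 are the two carbons of the triple bond: C9 carries the sulfur with its methyl group, and C1 carries a hydrogen. C3-C1 and C8-C9 are the two bonds that form. In the drawn product C4 and C5 share a double bond, and C9 and C1 share one as well.

The step drawn here, read from left to right, is a Diels-Alder reaction of a 2-pyrone with an alkyne.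

The forecaster reasoned that this would run in one stage through one transition state, on the mistaken premise that neither partner carried groups that would stabilize a zwitterion or diradical stopover; in fact the sulfur can stabilize a cation or radical at C9, and the carbonyl and phenyl an anion or radical on the pyrone. It thought the lactone carbonyl would make the pyrone electron-poor, with C3 as its most electrophilic end. The forecaster reasoned that the sulfur on C9 would push lone-pair density onto C1, and that C1 would be the nucleophilic end. The forecaster concluded that C3-C1 would change before C8-C9. It judged that the transition state would be central on the path. The forecaster thought that a stiff alkyne and a pyrone giving up its ring stabilization would cost energy, and that the good match of the partners would pay some of it back.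

Now along the path. Unless something else is named, an energy here is an electronic energy at B3LYP-D3(BJ)/def2-SVP in the gas phase, and a barrier is counted from the complex of the two partners. The charges are IAO charges and the bond orders are of Wiberg's kind, in the IAO basis.

In the calculation, the atoms to watch are C3, C1, C8 and C9: 2% into the stretch of the path in which the bonds change, the electronic energy at B3LYP-D3(BJ)/def2-SVP in the gas phase stands at 12.8 kcal/mol above the complex of the two partners; C8-C9 is 3.32 Å long (bond order 0.02), C3-C1 is 2.37 Å long (0.10).

Where does the transition state lie? The transition state comes at 20% of the stretch of the path in which the bonds change. The blind forecast that the transition state would be central does not hold: the two forming bonds have made 30% of their change in bond order at the transition state, on average: by that measure (under 40% early, over 60% late) it is early; where it lies on the way, in per cent of the stretch, is another measure.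

How many stages does the path have? The blind forecast that the path would run in one stage does not hold: the path runs in two stages through a single transition state, with no minimum between them.

And do C3-C1 and C8-C9 change together or one after the other? The forecast that C3-C1 would change before C8-C9 along the path holds: along the path C3-C1 changes before C8-C9. Bond by bond, C3-C1 reaches half of its change at 20% of the stretch of the path in which the bonds change, and C8-C9 reaches half of its change at 75% of that stretch.

How high is the climb? The calculation gives a barrier in electronic energy above the complex of the two partners at ωB97M-V/def2-TZVP//B3LYP-D3(BJ)/def2-SVP in the gas phase that comes to 28.4 kcal/mol. Beside it stands a barrier in electronic energy above the complex of the two partners at B3LYP-D3(BJ)/def2-SVP in the gas phase that comes to 21.8 kcal/mol. The blind forecast of 21.0 kcal/mol for the barrier in electronic energy above the complex of the two partners at B3LYP-D3(BJ)/def2-SVP in the gas phase was 0.8 kcal/mol too low, which counts as a hit.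

Back to C8-C9 and C3-C1 once more: 99% into the stretch of the path in which the bonds change, the electronic energy at B3LYP-D3(BJ)/def2-SVP in the gas phase stands at 17.4 kcal/mol below the complex of the two partners; C8-C9 is 1.69 Å long (bond order 0.88), C3-C1 is 1.53 Å long (0.97).

At 99% of that stretch the path is not yet at its end: the energy there lies 16.5 kcal/mol above the minimum at the product end of the path. Next comes a reaction energy of -33.9 kcal/mol in electronic energy between the minima at the two ends of the path at B3LYP-D3(BJ)/def2-SVP in the gas phase.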